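The step as drawn, `O=[c:1]1[o:8][c:7](-c2ccccn2)[n:4][s:3]1>>O=[C:1]=[O:8].c1ccc([C:7]#[N+:4][S-:3])nc1`, carries a pyridyl group on C7 and a carbonyl oxygen on C1. As drawn, from left to right, this step is a loss of carbon dioxide from a 1,3,4-oxathiazol-2-one to a nitrile sulfide. The reactant `O=[c:1]1[o:8][c:7](-c2ccccn2)[n:4][s:3]1` contains a five-membered ring that runs from C1 through O8, C7, N4 and S3 and back to C1. Beyond its exocyclic oxygen, C1 is bonded to the ring atoms O8 and S3. C7 stands between O8 and N4, and its third neighbour is the pyridine carbon next to the pyridine nitrogen, which places that nitrogen two bonds from C7. N4 and S3 are bonded to each other, and each has one further ring neighbour and carries no substituent. The pyridine ring is drawn unchanged on both sides of the arrow, and so is the single bond that ties it to C7. Two bonds break, C7-O8 and S3-C1, and these two cuts open the ring and divide it into two fragments. Neither product contains a bond between atoms that were unbonded in the reactant. One fragment is carbon dioxide, `O=[C:1]=[O:8]`, in which C1-O8 rises to a double bond beside the carbon-oxygen double bond that C1 already had. The other fragment is `[S-:3][N+:4]#[C:7]c1ccccn1`, an open chain in which C7-N4 is drawn as a triple bond. There C7 bears the pyridyl group, N4 carries a formal positive charge, and S3, now terminal, carries a formal negative charge. The reactant and both products are neutral overall.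

Electronic energies in the gas phase, barriers from the reactant at its lowest located minimum; both levels on geometries from B3LYP-D3(BJ)/def2-SVP. At B3LYP/def2-SVP this step's barrier is 34.2 kcal/mol, at B3LYP-D3(BJ)/def2-SVP 34.0 kcal/mol: a move by -0.2 kcal/mol. For that change the class's median is -0.2 kcal/mol over 97 steps computed alike; eight of ten lie between -0.4 kcal/mol and -0.1 kcal/mol; this step lies inside that span. The class's median move, -0.2 kcal/mol, is small: what counts on a next step of this class computed alike is the allowance: the barrier at B3LYP/def2-SVP with the median added came within 0.2 kcal/mol of the barrier at B3LYP-D3(BJ)/def2-SVP in eight of ten or more of these steps. For this step too the sum came within the allowance: 34.0 kcal/mol, 0.0 kcal/mol from its barrier at B3LYP-D3(BJ)/def2-SVP. B3LYP-D3(BJ)/def2-SVP puts this step's barrier too low: on the same geometries ωB97M-V/def2-TZVP gives 41.8 kcal/mol.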